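The reactant side holds one molecule, a five-membered ring of two adjacent nitrogens, two carbons and one oxygen, with a methyl group on one nitrogen and an exocyclic carbonyl oxygen on the neighbouring carbon.
The labelled reaction is `O=[c:1]1[o:5][cH:9][n:7][n:4]1[CH3:3]>>O=[C:1]=[N:4][N:7]([CH:9]=[O:5])[CH3:3]`.
On the product side the ring is open, with an isocyanate group and a formyl group on the nitrogen pair: C3-N7 forms, while C3-N4 and O5-C1 break.
The IAO charges on the labelled atoms, at B3LYP-D3(BJ)/def2-SVP, in e, each at the reactant end of the path, at the transition state and at the product end: C3 -0.28, -0.17, -0.27; N4 -0.07, -0.29, -0.27; N7 -0.23, -0.16, -0.04; C9 0.16, 0.14, 0.27; O5 -0.30, -0.29, -0.44; C1 0.53, 0.51, 0.51.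
N4 is the ring nitrogen that carries the methyl group in the reactant and sits next to the carbonyl carbon C1; among the labelled atoms N4 has become more negative by 0.22 e on the way to the transition state, more than any other.
C3 is the methyl carbon that passes from one nitrogen to its neighbour, and on the way to the transition state C3 has become more positive by 0.11 e: the largest such shift among the labelled atoms.
Once more in the order reactant end of the path, transition state, product end, the bonds that change have these Wiberg orders (IAO basis, at B3LYP-D3(BJ)/def2-SVP): C3-N7 0.01, 0.44, 0.99; C3-N4 0.99, 0.39, 0.01; O5-C1 0.95, 0.86, 0.09; N4-C1 1.15, 1.23, 1.81; N7-C9 1.75, 1.59, 1.22; C9-O5 1.08, 1.15, 1.70.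
C3-N4 ties the methyl group to the ring, and O5-C1 joins the ring oxygen to the carbonyl carbon; at the transition state C3-N4, which breaks, has gone through 61% of its change in bond order, the most among the bonds that form or break, and O5-C1, which breaks, through 10%, the least.
The synchronicity at the transition state is 0.63: it is counted only over the bonds that form or break (C3-N7, C3-N4 and O5-C1), not over those that only change their order, and 1 would mean that all of them have gone through the same share of their change in bond order.
Added up over the changing bonds that end at one atom, the Wiberg orders at the reactant end of the path, at the transition state and at the product end come to: N4 (C3-N4 and N4-C1): 2.14, 1.62, 1.82, lowest at the transition state; C3 (C3-N7 and C3-N4): 1.00, 0.83, 1.00, lowest at the transition state.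
For the methyl transfer from N4 to N7 with opening of the ring, the calculation gives a barrier of 87.4 kcal/mol in electronic energy above the minimum at the reactant end of the path at ωB97M-V/def2-TZVP//B3LYP-D3(BJ)/def2-SVP in the gas phase.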